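`C[C:2](=[CH2:5])[C:7](C)=[N+:9]=[N-:8]`

Both reactions share one frame. A methylene end, C5, is double-bonded to C2. C2 carries a methyl group and is joined to C7, and C7 carries the diazo unit, with N9 bonded to C7 and N8 at the end of the chain. Drawn for the methyl member, the reaction is `C[C:2](=[CH2:5])[C:7](C)=[N+:9]=[N-:8]>>C[C:2]1=[C:7](C)[N:9]=[N:8][CH2:5]1`. One molecule goes in and one comes out. C5-N8 forms, while C2-C7 rises to a double bond and C5-C2 and C7-N9 each drop to a single bond. The product `CC1=C(C)N=NC1` holds a five-membered ring.

What differs? Only the group on C7: a methyl group in `[CH2:5]=[C:2](C)[C:7](C)=[N+:9]=[N-:8]`, a 4-chlorophenyl group in `[CH2:5]=[C:2](C)[C:7](=[N+:9]=[N-:8])c1ccc(Cl)cc1`, with its chlorine on the ring carbon opposite the point of attachment. C7 stands at neither end of the new bond C5-N8. N9 lies between C7 and N8, and C2 lies between C7 and C5. C7 is, though, one end of C2-C7, the bond that rises to a double bond, and the exchanged group sits directly on that atom.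

What does this one exchange do to the height of the barrier? What does it do to the new bond at the transition state? And where does each reaction end?

Take the barrier. For the energies that now come in, unless the sentence names something else, read every energy as electronic energy at ωB97M-V/def2-TZVP on geometries from B3LYP-D3(BJ)/def2-SVP in the gas phase and every barrier as measured from the reactant at its lowest located minimum. Side by side, going from the methyl member to the 4-chlorophenyl member lowers the barrier in electronic energy above the reactant at its lowest located minimum at ωB97M-V/def2-TZVP//B3LYP-D3(BJ)/def2-SVP in the gas phase by 1.2 kcal/mol, from 26.0 kcal/mol to 24.8 kcal/mol.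

Next comes the transition state of each member. Where on the path does it stand, and how has the new bond developed by then? In what follows, the bond orders are of Wiberg's kind, in the IAO basis, at B3LYP-D3(BJ)/def2-SVP. As for the place on the path, the transition state is early in both members.

Then the one bond drawn as new, C5-N8: how long is it at the saddle point, and what share of its change has it made there? The two members are about the same in the C5-N8 distance and the share of its change in bond order that C5-N8 has made, all at the transition state.

The end of the path is the ring product, drawn for the 4-chlorophenyl member as `CC1=C(c2ccc(Cl)cc2)N=NC1`. How much energy separates each product from its reactant? The reaction energy in electronic energy between the reactant and the product, each at its lowest located minimum at ωB97M-V/def2-TZVP//B3LYP-D3(BJ)/def2-SVP in the gas phase for the methyl member, -16.3 kcal/mol, and that for the 4-chlorophenyl member, -16.6 kcal/mol, are about the same.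

Does the barrier comparison carry over to the level of the geometries? In the calculation, the barrier in electronic energy above the reactant at its lowest located minimum at B3LYP-D3(BJ)/def2-SVP in the gas phase for the methyl member, 25.7 kcal/mol, is higher than that for the 4-chlorophenyl member, 23.8 kcal/mol.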